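Start with the drawing, `Clc1ccccc1[C:2]1=[CH:4][C:9](=[O:1])[C:7](=[O:8])[O:3]1>>Clc1ccccc1[C:2]([CH:4]=[C:9]=[O:1])=[O:3].[C-:7]#[O+:8]`, and ask which groups sit on the reacting atoms. The ring as drawn has five members. C7 carries the carbonyl oxygen O8 and stands between O3 and C9. C9 carries a second carbonyl oxygen, O1, and is joined to C4, which bears one hydrogen. C2 lies between C4 and O3 and bears the aryl ring with its ortho chlorine.

The step drawn here, read from left to right, is a loss of carbon monoxide from a furan-2,3-dione to an alpha-oxoketene.

Which bonds have to go? O3-C7 breaks and C7-C9 breaks. C7 departs with O8 as carbon monoxide. O3 stays on C2, and C9 keeps O1 as the end of the ketene.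

What should such a step cost? The forecaster reasoned that two sigma bonds would break in one asynchronous event and that no new sigma bond would form to repay them. The forecaster guessed a value for the barrier from that picture. The forecaster reasoned that the triple bond of the departing fragment would be offset by the two sigma bonds lost. It expected the whole step to be uphill in electronic energy.

Before any height means anything, its terms have to be fixed. What follows is electronic energy at ωB97M-V/def2-TZVP on geometries from B3LYP-D3(BJ)/def2-SVP in the gas phase wherever nothing else is named, with each barrier counted from the reactant at its lowest located minimum.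

How high, then, is the saddle point? The bare climb comes out as a 28.3 kcal/mol barrier in electronic energy above the reactant at its lowest located minimum at ωB97M-V/def2-TZVP//B3LYP-D3(BJ)/def2-SVP in the gas phase. Concerning the height, the blind forecast of 32.0 kcal/mol for the barrier in electronic energy above the reactant at its lowest located minimum at ωB97M-V/def2-TZVP//B3LYP-D3(BJ)/def2-SVP in the gas phase lies 3.7 kcal/mol over the calculated value.

But is that the only figure worth quoting? Does zero-point energy matter to it? With that term the step has a 25.4 kcal/mol barrier in electronic energy with zero-point energy above the reactant at its lowest located minimum at ωB97M-V/def2-TZVP//B3LYP-D3(BJ)/def2-SVP in the gas phase. Enthalpy is the next thing to ask about, and the answer is a 26.1 kcal/mol barrier in enthalpy above the reactant at its lowest located minimum at ωB97M-V/def2-TZVP//B3LYP-D3(BJ)/def2-SVP in the gas phase. What of free energy, with every vibration treated as harmonic? The calculation arrives at a 24.9 kcal/mol barrier in free energy (harmonic, 1 atm) above the reactant at its lowest located minimum at ωB97M-V/def2-TZVP//B3LYP-D3(BJ)/def2-SVP in the gas phase.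

Soft vibrations deserve a second look. The treatment of low modes after Grimme places each vibration's entropy between that of a harmonic oscillator and that of a free rotor, closer to the rotor the softer the vibration, while zero-point energy and enthalpy stay harmonic. Under that treatment the step shows a 24.9 kcal/mol barrier in free energy (low modes after Grimme, 1 atm) above the reactant at its lowest located minimum at ωB97M-V/def2-TZVP//B3LYP-D3(BJ)/def2-SVP in the gas phase.

What does the choice of standard state do? Harmonic vibrations come with a 24.9 kcal/mol barrier in free energy (harmonic, 1 M) above the reactant at its lowest located minimum at ωB97M-V/def2-TZVP//B3LYP-D3(BJ)/def2-SVP in the gas phase. The low-mode treatment comes with a 24.9 kcal/mol barrier in free energy (low modes after Grimme, 1 M) above the reactant at its lowest located minimum at ωB97M-V/def2-TZVP//B3LYP-D3(BJ)/def2-SVP in the gas phase.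

Where does the step lead? The path has a reaction energy of 12.2 kcal/mol in electronic energy between the minima at the two ends of the path at ωB97M-V/def2-TZVP//B3LYP-D3(BJ)/def2-SVP in the gas phase. The geometry method returns a reaction energy of 19.4 kcal/mol in electronic energy between the minima at the two ends of the path at B3LYP-D3(BJ)/def2-SVP in the gas phase. The products reach a reaction energy of 14.0 kcal/mol in electronic energy between the separate, relaxed molecules of the two sides at ωB97M-V/def2-TZVP//B3LYP-D3(BJ)/def2-SVP in the gas phase. The blind forecast of 8.0 kcal/mol for the reaction energy in electronic energy between the separate, relaxed molecules of the two sides at ωB97M-V/def2-TZVP//B3LYP-D3(BJ)/def2-SVP in the gas phase lies 6.0 kcal/mol under the calculated value.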